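`O=[C:5]([N:6]=[N+:7]=[N-:1])[C:2]1(C2OCCO2)CCC1>>[N:1]#[N:7].O=[C:5]=[N:6][C:2]1(C2OCCO2)CCC1`

`COc1ccc([C:2]2([C:5](=O)[N:6]=[N+:7]=[N-:1])CCC2)cc1>>COc1ccc([C:2]2([N:6]=[C:5]=O)CCC2)cc1.[N:7]#[N:1]`

One class holds both reactions shown: taken from left to right as drawn, either one is a Curtius rearrangement.

One group on C2 is all that separates the two starting materials: the 1,3-dioxolan-2-yl member carries a five-membered ring with two oxygens there, and the 4-methoxyphenyl member carries a benzene ring with a methoxy group on it. On the left-hand side of each reaction stands a single molecule, an acyl azide built on a cyclobutane ring. C2 is a carbon of that ring and is bonded to the carbonyl carbon C5, and C5 bears the azide chain N6, N7, N1. On the right-hand side stand two molecules: the nitrogen molecule made of N7 and N1, and an isocyanate in which N6 is bonded to C2 and C5 lies between N6 and the oxygen. For both members the drawing has one new bond, C2-N6, and two bonds gone, C2-C5 and N6-N7. C5-N6 rises to a double bond, and N7-N1 is a triple bond on the right-hand side. The changed group sits on C2 on both sides of each reaction, on an atom whose bonds change. Its point of attachment is the ring carbon between the two oxygens in the 1,3-dioxolan-2-yl member and a benzene ring carbon in the 4-methoxyphenyl member. The methoxy group stands at the opposite end of the benzene ring from C2.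

The structures of reactants and products were optimised once, at B3LYP-D3(BJ)/def2-SVP, and their harmonic frequencies come from that level too; what is compared throughout is the reaction energy at B3LYP-D3(BJ)/def2-SVP in the gas phase; lower means further towards the negative; at 1.0 kcal/mol or less apart, two reaction energies are too close to call; for both members the reaction energy is taken between the separate, relaxed molecules of the two sides, right-hand side less left-hand side; each free energy is that of ideal gases at 1 atm and 298.15 K; two product molecules have more free motion than the one reactant had, and only the free energy counts that gain of entropy.

In electronic energy the 1,3-dioxolan-2-yl member shows a reaction energy of -48.7 kcal/mol, the 4-methoxyphenyl member one of -43.6 kcal/mol, so that the 1,3-dioxolan-2-yl member lies 5.1 kcal/mol lower.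

The 1,3-dioxolan-2-yl member has a reaction energy of -61.1 kcal/mol in free energy, the 4-methoxyphenyl member one of -56.9 kcal/mol; the difference comes to 4.2 kcal/mol, and the lower value belongs to the 1,3-dioxolan-2-yl member.

The 4-methoxyphenyl member's reaction energy less the 1,3-dioxolan-2-yl member's equals the energy of an exchange on paper, in which the 4-methoxyphenyl member's reaction runs forwards and the 1,3-dioxolan-2-yl member's backwards.

The 1,3-dioxolan-2-yl member's reaction energy shifts by -12.4 kcal/mol between electronic energy and free energy; the 4-methoxyphenyl member's shifts by -13.3 kcal/mol: the difference goes from +5.1 kcal/mol to +4.2 kcal/mol, a change of 0.9 kcal/mol.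

Within the class (297 counted pairs from 203 reactions), a pair's difference changes by a median of 0.4 kcal/mol, against 12.7 kcal/mol for a reaction energy alone, both as sizes; in eight pairs out of ten the change is 0.8 kcal/mol or less; 148 pairs can be ranked in electronic energy, and in free energy the ranking is unchanged in 126, reversed in none and lost, as too close, in 22; this pair was itself counted for the class.

For a pair of the class that was not counted, take the difference as it stands in electronic energy and use that value in free energy: eight pairs out of ten stay within 0.8 kcal/mol; the ranking is kept in 126 of 148 ranked pairs; a difference changes by 0.4 kcal/mol in the median, a reaction energy on its own shifts by 12.7 kcal/mol: at least twice as much; the counts compare one setting with the other and give no verdict on the harmonic treatment.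

For this pair the rule is off by 0.9 kcal/mol, a miss outside the 0.8 kcal/mol that covers eight pairs in ten; the ranking is the same both times: the 1,3-dioxolan-2-yl member lies lower in electronic energy and in free energy.

How often such an estimate holds was counted on some computed cases of the class; for further cases it may hold less often.

With the geometries unchanged, a better level, ωB97M-V/def2-TZVP, gives electronic reaction energies of -58.1 kcal/mol for the 1,3-dioxolan-2-yl member and -53.4 kcal/mol for the 4-methoxyphenyl member.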